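What exactly changes between these two molecules in this step, and how high is its barrier?

Start with the groups at the reacting atoms, as drawn in `C[C:5](C)=[CH2:6].O=[N+]([O-])c1cccc([C:10](=[O:7])[O:3][OH:2])c1>>C[C:5]1(C)[CH2:6][O:2]1.O=[N+]([O-])c1cccc([C:10]([OH:7])=[O:3])c1`. The step drawn here, read from left to right, is an epoxidation of an alkene by a peracid (the Prilezhaev reaction).

The alkene `[CH2:6]=[C:5](C)C` has one carbon-carbon double bond, C6-C5. C5 bears two methyl groups and no hydrogen, and C6 is a methylene end with two hydrogens.

The peracid `[O:7]=[C:10]([O:3][OH:2])c1cccc([N+](=O)[O-])c1` is built on a benzene ring. C10 is bonded to one ring carbon, and a nitro group stands on a ring carbon meta to that one. C10 has a double bond to O7 and a single bond to O3. O3 is bonded to O2, and O2 bears H2, the one hydrogen among the named atoms. From the ring the chain therefore runs C10, O3, O2, H2, with O7 as the carbonyl oxygen on C10.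

Now the changes. Eight bonds are involved: three form, two break, and three change their order. O2 starts in the peracid and ends in the product of the alkene. O2-O3 breaks and O2-H2 breaks. C6-O2 forms and C5-O2 forms, and C6-C5 drops to a single bond. On the other side of the peracid, H2-O7 forms, C10-O7 drops to a single bond, and O3-C10 rises to a double bond. The benzene ring and the nitro group carry no labels, and none of their bonds stands among those that change.

New on the right is a three-membered ring of C5, C6 and O2 in `C[C:5]1(C)[CH2:6][O:2]1`, with C5 still bearing its two methyl groups and C6 its two hydrogens. New in `[O:3]=[C:10]([OH:7])c1cccc([N+](=O)[O-])c1` is a carboxylic acid group, in which C10 bears O3 as its carbonyl oxygen and O7 as a hydroxyl oxygen with the former H2.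

Both barriers count from the separated molecules, at B3LYP-D3(BJ)/def2-SVP, with geometries and harmonic frequencies of that level, as ideal gases at 298.15 K and 1 atm each; in this class two molecules meet at the saddle point. A Gibbs free energy of activation adds to the electronic barrier the changes in zero-point energy, thermal enthalpy and, times minus the temperature, entropy. A correction of +10.5 kcal/mol leads from 8.0 kcal/mol in electronic energy to 18.5 kcal/mol in free energy. By itself the entropy term is +10.6 kcal/mol: two molecules that moved freely are one unit at the saddle point, and that motion is now vibration. 177 reactions counted for the class: a median correction of +10.8 kcal/mol, four in five between +10.2 kcal/mol and +11.8 kcal/mol; here it lies inside that range. A margin of 1.0 kcal/mol around the electronic barrier plus 10.8 kcal/mol took in at least four in five of these reactions: keep it for a further reaction. 8.0 kcal/mol plus 10.8 kcal/mol makes 18.8 kcal/mol; computed: 18.5 kcal/mol; the gap, 0.3 kcal/mol, lies inside the margin.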